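`OC1([CH2:7][C:8]#[N:5])CC1`

Two bonds change in this reaction: C7-N5 forms and C7-C8 breaks. Which other reactions change the same two bonds, and what do they tell a chemist about this one before its own numbers are seen?

Start with the drawings. The reactant is `OC1([CH2:7][C:8]#[N:5])CC1`. A three-membered carbon ring carries a hydroxyl group and, on the same ring carbon, the methylene carbon C7. C7 is joined to the cyano group through its carbon, C8, and C8 is triply bonded to N5. The product is `OC1([CH2:7][N+:5]#[C-:8])CC1`. The ring and the hydroxyl group are drawn as they were. C7 is now joined to N5, which bears a formal positive charge, and C8 sits at the outer end with a formal negative charge. The nitrile has become the isonitrile. The two-atom unit of C8 and N5 turns round at C7, so C7, C8 and N5 are the reacting atoms, and at the transition state they form a ring of three atoms.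

What makes a class out of reactions like this?

The members of the class share this much: C7-N5 forms, and C7-C8 breaks, from one reactant molecule, in the data set of Grambow, Pattanaik and Green, computed anew at B3LYP-D3(BJ)/def2-SVP. Nothing else is shared by rule. The numbers of the class are counted over 49 of the reactions of this class from the data set of Grambow, Pattanaik and Green that we have computed anew, drawn by lot, each with a path of our own that joins its two ends.

The lengths come before the energies. How long is the new bond at the saddle points counted there? For the forming bond the collection shows a median C7-N5 length of 1.85 Å at the transition states of the class, framed by a 10th-percentile C7-N5 length of 1.74 Å and a 90th-percentile C7-N5 length of 2.04 Å. For the breaking bond there is a 10th-percentile C7-C8 length of 1.69 Å.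

What does that say for the nitrile at hand? On the forming bond, the class card's estimate of 1.85 Å for C7-N5 at the transition state, made without this reaction, came out 0.03 Å too short. On the breaking bond, the class card's estimate of 1.80 Å for C7-C8 at the transition state, made without this reaction, came out 0.07 Å too short. The optimised saddle point of this reaction itself has C7-N5 at 1.88 Å and C7-C8 at 1.87 Å at the transition state. As to its place along the path, the transition state is central.

Now the energies, and a convention is needed for them: barriers are counted from the minimum at the reactant end of the path; unless something else is named they are given in electronic energy, in the gas phase, at ωB97M-V/def2-TZVP//B3LYP-D3(BJ)/def2-SVP.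

How high is the climb where these two bonds change? The anchor is a median barrier of the class of 58.4 kcal/mol in electronic energy above the minimum at the reactant end of the path. That number is a median over the sampled reactions; it is not this reaction's barrier.

How does it serve as a forecast for this nitrile? In the comparison, the class card's estimate of 58.4 kcal/mol for the barrier in electronic energy above the minimum at the reactant end of the path at ωB97M-V/def2-TZVP//B3LYP-D3(BJ)/def2-SVP in the gas phase, made without this reaction, came out 2.5 kcal/mol too high.

How good is a forecast of this sort over the sample? The test by leaving out yields a mean absolute error of 6.3 kcal/mol for the card's own estimate of the barrier in electronic energy (the median of the other members), each member left out in turn. By the same test, for 45% of the members the left-out estimate lies within two kcal/mol of the calculated barrier.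

Where does the isonitrile end up against the nitrile? Between the two ends, the calculation finds a reaction energy of 20.3 kcal/mol in electronic energy between the minima at the two ends of the path at ωB97M-V/def2-TZVP//B3LYP-D3(BJ)/def2-SVP in the gas phase.

And the height of this reaction's own saddle point? The turn of the cyano group at C7 comes out with a 55.9 kcal/mol barrier in electronic energy above the minimum at the reactant end of the path at ωB97M-V/def2-TZVP//B3LYP-D3(BJ)/def2-SVP in the gas phase.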